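The bonds to make and break come straight off `CC(C)/[CH:3]=[S+:4]/[O-:9].Clc1cccc([CH:5]=[CH2:8])c1>>CC(C)[C@H:3]1[S:4][O:9][C@@H:5](c2cccc(Cl)c2)[CH2:8]1`: C3-C8 forms and O9-C5 forms. Nothing breaks outright. C3-S4 drops to a single bond, and C8-C5 drops to a single bond. S4-O9 is drawn as a single line on both sides of the arrow.

Now the partners, as I would read them on a reaction scheme. The first is a sulfine, `CC(C)/[CH:3]=[S+:4]/[O-:9]`. C3 carries one hydrogen and the isopropyl group and is double-bonded to S4, and S4 carries O9. The drawing puts a formal plus on S4 and a formal minus on O9, which gives a chain of three atoms: C3, S4, O9. The second partner is `[CH2:8]=[CH:5]c1cccc(Cl)c1`, a styrene with a chlorine meta to the vinyl group. C5 is the vinyl carbon joined to the benzene ring, and C8 is the methylene end.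

Three atoms from one partner and two from the other make five, so the product is a ring of five atoms, `CC(C)[C@@H:3]1[CH2:8][C@H:5](c2cccc(Cl)c2)[O:9][S:4]1`. Walk round it: C3, S4, O9, C5, C8 and back to C3. The drawing fixes how the ends pair up: C3 goes to the methylene end C8, and O9 goes to C5, the carbon with the chlorophenyl group. Every atom of both partners stays in the product. The chlorine and the isopropyl group take no part in the bond changes. C3 and C5 are both stereocentres in the product as drawn, and S4 and O9 bear no formal charge there.

C3-C8 and O9-C5 form in the same step. At the saddle point the reacting atoms form a ring of five atoms, with an endo shape. How high is this pass?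

No structure was relaxed in a solvent: each number there rests on single points at the gas-phase geometries and is set against the gas phase; energies are electronic, at B3LYP-D3(BJ)/def2-SVP, the barrier counted from the complex of the two partners; 0.5 kcal/mol or less counts as about the same.

The calculation gives this step a barrier of 14.6 kcal/mol in the gas phase.

With the conductor-like model, acetonitrile lowers the barrier by 1.0 kcal/mol; toluene lowers it by 0.5 kcal/mol: the second counts as about the same as in the gas phase.

With SMD, acetonitrile lowers the barrier by 1.9 kcal/mol; toluene lowers it by 1.1 kcal/mol.

The two continuum models part most for acetonitrile: SMD gives a barrier 0.9 kcal/mol lower than the conductor-like model.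

Charges are IAO charges.

The labelled atoms are C3, S4 and O9 of the sulfine and C5 and C8 of the vinyl group: C3-C8 forms, O9-C5 forms, C3-S4 drops to a single bond and C8-C5 drops to a single bond.

The labelled atoms bear 0.40 e less charge, whatever its sign, at the transition state than at the reactant end of the path.

Take 100 steps computed alike whose labelled atoms bear over 0.10 e less charge, signs aside, at the transition state: acetonitrile in the conductor-like model lowers the barrier in 31 of them, leaves it about the same in 35 and raises it in 34; this step is among the 31 with the lower barrier; in SMD acetonitrile lowers this step's barrier. B3LYP-D3(BJ)/def2-SVP puts this step's gas-phase barrier too low: on the same geometries ωB97M-V/def2-TZVP gives 22.5 kcal/mol.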